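In `C[C:8]1(C)[CH:3]=[CH:2][CH:9]=[C:1](c2ncco2)[S:6]1>>C[C:8](C)=[CH:3]/[CH:2]=[CH:9]\[C:1](c1ncco1)=[S:6]` the bond that has to break is S6-C8, and no bond has to be made between atoms that stand apart. I walk around the ring on the left: S6, C1, C9, C2, C3, C8. That makes six atoms. C8 carries two methyl groups. C1 carries a five-membered ring with one nitrogen and one oxygen in it. The drawn double bonds are C9-C1 and C3-C2.

Now I go along the chain on the right. S6-C1 rises to a double bond. C9-C1 drops to a single bond. C2-C9 rises to a double bond. C3-C2 drops to a single bond. C8-C3 rises to a double bond. That settles the bookkeeping of the drawing.

As drawn, from left to right, this step is a six-electron ring opening of a 2H-thiopyran, in which the bond from sulfur to the saturated ring carbon breaks, to an open-chain thiocarbonyl compound with a cis middle double bond.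

The drawing tells me which bonds change. It gives me no height. For a height I need a saddle point, and I need a level of theory. The saddle point and the minima on both sides were optimised at B3LYP-D3(BJ)/def2-SVP. Each other level I use here is a single point on those geometries. Unless something else is named, an energy here is an electronic energy at B3LYP-D3(BJ)/def2-SVP in the gas phase, and a barrier is counted from the reactant at its lowest located minimum.

I put my questions down plainly. What does each of the other levels do to the barrier? How high is the barrier at each level? What is the reaction energy at each? I leave all three open and take one level at a time.

I begin with the level whose name stands nearest to the geometry's own. Set against B3LYP-D3(BJ)/def2-SVP, B3LYP/6-31G(d)//B3LYP-D3(BJ)/def2-SVP moves the barrier, counted from the reactant at its lowest located minimum, by 0.9 kcal/mol, which counts as about the same, both in electronic energy in the gas phase. Now I leave that name behind. Set against B3LYP-D3(BJ)/def2-SVP, M06-2X/6-311+G(d,p)//B3LYP-D3(BJ)/def2-SVP raises the barrier, counted from the reactant at its lowest located minimum, by 5.7 kcal/mol, both in electronic energy in the gas phase. One level remains. Set against B3LYP-D3(BJ)/def2-SVP, ωB97X-D/def2-TZVP//B3LYP-D3(BJ)/def2-SVP raises the barrier, counted from the reactant at its lowest located minimum, by 6.8 kcal/mol, both in electronic energy in the gas phase.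

Those were the shifts. Now I want the heights themselves, in the same order. I start from the level of the geometries, which gives a barrier of 23.9 kcal/mol in electronic energy above the reactant at its lowest located minimum at B3LYP-D3(BJ)/def2-SVP in the gas phase. The next entry on my list is a barrier of 23.0 kcal/mol in electronic energy above the reactant at its lowest located minimum at B3LYP/6-31G(d)//B3LYP-D3(BJ)/def2-SVP in the gas phase. Then I write down a barrier of 29.6 kcal/mol in electronic energy above the reactant at its lowest located minimum at M06-2X/6-311+G(d,p)//B3LYP-D3(BJ)/def2-SVP in the gas phase. My list closes with a barrier of 30.7 kcal/mol in electronic energy above the reactant at its lowest located minimum at ωB97X-D/def2-TZVP//B3LYP-D3(BJ)/def2-SVP in the gas phase.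

The third question is left, and it concerns the two ends alone. On the left S6-C8 is intact, and on the right the chain is open. The saddle point plays no part in this. I keep the order of levels once more. I begin with a reaction energy in electronic energy between the reactant and the product, each at its lowest located minimum at B3LYP-D3(BJ)/def2-SVP in the gas phase that comes to 12.4 kcal/mol. Beside it I note a reaction energy in electronic energy between the reactant and the product, each at its lowest located minimum at B3LYP/6-31G(d)//B3LYP-D3(BJ)/def2-SVP in the gas phase that comes to 7.5 kcal/mol. Then I write a reaction energy in electronic energy between the reactant and the product, each at its lowest located minimum at M06-2X/6-311+G(d,p)//B3LYP-D3(BJ)/def2-SVP in the gas phase that comes to 17.9 kcal/mol. My last entry is a reaction energy in electronic energy between the reactant and the product, each at its lowest located minimum at ωB97X-D/def2-TZVP//B3LYP-D3(BJ)/def2-SVP in the gas phase that comes to 16.8 kcal/mol.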